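`Clc1ccccc1[N:2]=[N+:5]=[N-:6].COC(=O)C[C:4]#[CH:9]`

Start with what sits on the reacting atoms. One partner is an aryl azide: N2, the azide nitrogen bound to the ring, carries a phenyl ring with a chlorine beside the point of attachment, N5 stands in the middle of the chain, and N6 is its free end. The other partner is a terminal alkyne: C9 carries a hydrogen, and C4 carries a methylene that leads on to the ester group. Here is the step as drawn: `Clc1ccccc1[N:2]=[N+:5]=[N-:6].COC(=O)C[C:4]#[CH:9]>>COC(=O)C[c:4]1[n:2](-c2ccccc2Cl)[n:5][n:6][cH:9]1`. As drawn, from left to right, this step is a 1,3-dipolar cycloaddition of an azide to an alkyne. You can read off that N2-C4 forms and N6-C9 forms. The product has a ring of five atoms, three nitrogens and two carbons.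

How high should the barrier be? The forecaster reasoned that this alkyne was neither strongly activated nor strongly deactivated. It expected an ordinary orbital match with the azide and a barrier typical of an uncatalysed addition. The aryl ring and its chlorine should lower the barrier a little. The aryl ring next to the methylene should raise it somewhat.

And the reaction energy? The forecaster reasoned that two pi bonds would be traded for two new sigma bonds. It expected a strongly exothermic step. The aryl ring next to the methylene should trim that release slightly.

Now to the calculation. What follows is electronic energy at ωB97M-V/def2-TZVP on geometries from B3LYP-D3(BJ)/def2-SVP in the gas phase, with each barrier counted from the separated molecules, wherever nothing else is named. The saddle point stands at a 14.3 kcal/mol barrier above the separated molecules, in electronic energy at ωB97M-V/def2-TZVP//B3LYP-D3(BJ)/def2-SVP in the gas phase. On the height of the climb, the blind forecast of 26.0 kcal/mol for the barrier in electronic energy above the separated molecules at ωB97M-V/def2-TZVP//B3LYP-D3(BJ)/def2-SVP in the gas phase turned out 11.7 kcal/mol too high.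

What does the kind of energy do? With zero-point energy included, you reach a 15.4 kcal/mol barrier above the separated molecules, in electronic energy with zero-point energy at ωB97M-V/def2-TZVP//B3LYP-D3(BJ)/def2-SVP in the gas phase. Enthalpy comes next, with a 14.8 kcal/mol barrier above the separated molecules, in enthalpy at ωB97M-V/def2-TZVP//B3LYP-D3(BJ)/def2-SVP in the gas phase. The free energy brings a 29.7 kcal/mol barrier above the separated molecules, in free energy (harmonic, 1 atm) at ωB97M-V/def2-TZVP//B3LYP-D3(BJ)/def2-SVP in the gas phase. Treating the low modes separately gives a 30.2 kcal/mol barrier above the separated molecules, in free energy (low modes after Grimme, 1 atm) at ωB97M-V/def2-TZVP//B3LYP-D3(BJ)/def2-SVP in the gas phase.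

The standard state of a free energy among dissolved molecules is the agreed reference of unit molar concentration for each species, in place of a reference pressure. On that reference, the harmonic treatment gives a 27.8 kcal/mol barrier above the separated molecules, in free energy (harmonic, 1 M) at ωB97M-V/def2-TZVP//B3LYP-D3(BJ)/def2-SVP in the gas phase. The low-mode treatment gives a 28.3 kcal/mol barrier above the separated molecules, in free energy (low modes after Grimme, 1 M) at ωB97M-V/def2-TZVP//B3LYP-D3(BJ)/def2-SVP in the gas phase.

From where do you count? So far the zero has been the separated molecules. Take the other zero and you meet a 21.7 kcal/mol barrier above the complex of the two partners, in electronic energy at ωB97M-V/def2-TZVP//B3LYP-D3(BJ)/def2-SVP in the gas phase. In free energy, that zero gives a 24.5 kcal/mol barrier above the complex of the two partners, in free energy (harmonic, 1 atm) at ωB97M-V/def2-TZVP//B3LYP-D3(BJ)/def2-SVP in the gas phase.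

Where does the step lead? The path has a -68.0 kcal/mol reaction energy between the minima at the two ends of the path, in electronic energy at ωB97M-V/def2-TZVP//B3LYP-D3(BJ)/def2-SVP in the gas phase. The geometry level has a -64.2 kcal/mol reaction energy between the minima at the two ends of the path, in electronic energy at B3LYP-D3(BJ)/def2-SVP in the gas phase. The step shows a -76.1 kcal/mol reaction energy between the separate, relaxed molecules of the two sides, in electronic energy at ωB97M-V/def2-TZVP//B3LYP-D3(BJ)/def2-SVP in the gas phase. The blind forecast of -55.0 kcal/mol for the reaction energy in electronic energy between the separate, relaxed molecules of the two sides at ωB97M-V/def2-TZVP//B3LYP-D3(BJ)/def2-SVP in the gas phase turned out 21.1 kcal/mol too high.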